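`C[C:9](C)([CH:8](C(F)(F)F)C(F)(F)F)[N+:2](C)(C)[O-:7]`

A: C8 carries H8 and two trifluoromethyl groups. Its neighbour C9 carries two methyl groups and N2, and N2 bears two further methyl groups and the oxide oxygen O7, with a formal plus on N2 and a formal minus on O7. Written out, the step is `C[C:9](C)([CH:8](C(F)(F)F)C(F)(F)F)[N+:2](C)(C)[O-:7]>>C[C:9](C)=[C:8](C(F)(F)F)C(F)(F)F.C[N:2](C)[OH:7]`.

B: What kind of step is that?

A: The step drawn here, read from left to right, is a Cope elimination.

B: Which bonds have to change?

A: H8-O7 forms, while H8-C8 and C9-N2 break. C8-C9 rises to a double bond. The products are the alkene `CC(C)=C(C(F)(F)F)C(F)(F)F` and the hydroxylamine `CN(C)O`.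

B: What should those groups do to the path?

A: The forecaster reasoned that the two trifluoromethyl groups would make H8 markedly acidic. It expected transfer of H8 to the basic oxide oxygen to run ahead of the rupture of C9-N2. The forecaster concluded that H8-C8 should be the more advanced of those two bonds at the transition state.

B: And the sizes?

A: The forecaster pictured both H8-C8 and C9-N2 as clearly stretched at the transition state, and it guessed a length for each. The forecaster expected the acidic hydrogen to lower the cost of the proton transfer. That should pull the barrier down, and the forecaster guessed a figure for it.

B: Then to the structure. How long are the three bonds at the saddle point?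

A: The optimised structure has 1.26 Å for H8-O7 and 1.32 Å for H8-C8 and 2.02 Å for C9-N2 at the transition state. For comparison, the calculation starts from H8-C8 at 1.11 Å at the reactant end of the path and C9-N2 at 1.63 Å.

B: Take those two bonds one at a time.

A: The blind forecast of 1.35 Å for H8-C8 at the transition state turned out 0.03 Å too long, which counts as a hit. For the carbon-nitrogen bond, the forecast of 1.95 Å for C9-N2 turned out 0.07 Å too short, which counts as a hit.

B: What carries the motion across the saddle?

A: The saddle point has a single imaginary frequency of 936i cm-1. On the oxygen side, of the stretching of the three forming and breaking bonds in the imaginary mode, H8-O7 makes up 54%. At the carbon that gives up the hydrogen, of the stretching of the three forming and breaking bonds in the imaginary mode, H8-C8 makes up 46%. On the nitrogen side, of the stretching of the three forming and breaking bonds in the imaginary mode, C9-N2 makes up 0%.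

B: What definitions do we need next?

A: The charges are IAO charges and the bond orders are of Wiberg's kind, in the IAO basis, at B3LYP-D3(BJ)/def2-SVP.

B: How far has each bond come?

A: On the hydrogen's two bonds, H8-O7 stands at 44% of its change in bond order at the transition state, and H8-C8 stands at 43% of its change in bond order. H8-O7 and H8-C8 are about equally far along at the transition state. C9-N2 stands at 39% of its change in bond order at the transition state.

B: And the step as a whole?

A: The three forming and breaking bonds have made 42% of their change in bond order on average. This is a central transition state.

B: Compare H8-C8 and C9-N2 directly.

A: The bond order of H8-C8 at the transition state, 0.47, and that of C9-N2, 0.50, are about the same. On that pair, the blind forecast that H8-C8 would be further along than C9-N2 at the transition state stays open: the calculation does not settle it.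

B: How high is the barrier?

A: Here the level is ωB97M-V/def2-TZVP//B3LYP-D3(BJ)/def2-SVP in the gas phase, energies are told in free energy (low modes after Grimme, 1 atm) and a barrier is measured from the minimum at the reactant end of the path, save where something else is named. The calculation gives an 8.6 kcal/mol barrier at ωB97M-V/def2-TZVP//B3LYP-D3(BJ)/def2-SVP in the gas phase, in free energy (low modes after Grimme, 1 atm), above the minimum at the reactant end of the path. The blind forecast of 23.0 kcal/mol for the barrier in free energy (low modes after Grimme, 1 atm) above the minimum at the reactant end of the path at ωB97M-V/def2-TZVP//B3LYP-D3(BJ)/def2-SVP in the gas phase turned out 14.4 kcal/mol too high.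

B: Where does the step end?

A: It closes with a -13.0 kcal/mol reaction energy at ωB97M-V/def2-TZVP//B3LYP-D3(BJ)/def2-SVP in the gas phase, in free energy (low modes after Grimme, 1 atm), between the minima at the two ends of the path.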